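The reacting atoms of `O=[N+]([O-])c1ccc([C:3]#[N+:2][O-:1])cc1.COC(=O)[C:8]#[C:6]C(F)(F)F>>COC(=O)[c:8]1[c:3](-c2ccc([N+](=O)[O-])cc2)[n:2][o:1][c:6]1C(F)(F)F` carry three groups on the left side: a para-nitrophenyl ring on C3, a methyl ester on C8 and a trifluoromethyl group on C6. As drawn, from left to right, this step is a 1,3-dipolar cycloaddition of a nitrile oxide to an alkyne. One molecule on the left is the nitrile oxide: C3 is joined to N2 by a triple bond, N2 carries a formal positive charge, and O1, singly bonded to N2, carries a formal negative charge. The other is the alkyne, which joins C8 and C6 by a triple bond and has no hydrogen on either carbon; its ester group is attached through the carbonyl carbon. The right side is a single molecule, an isoxazole, with a ring of five atoms: O1, N2 and C3 come from the nitrile oxide, and C8 and C6 come from the alkyne. Two bonds are new on this side: C3-C8 forms between the nitrile oxide carbon and the ester-bearing alkyne carbon, and O1-C6 forms between the oxygen and the carbon bearing the trifluoromethyl group. Both triple bonds are gone: in a Kekulé drawing of the product, C3-N2 and C8-C6 are double bonds. O1, a terminal atom on the left, links N2 to C6 on the right, and the formal charges on N2 and O1 are absent. Each of the three ring carbons carries one group, and N2 and O1 carry none. One set of geometries, optimised at B3LYP-D3(BJ)/def2-SVP, serves both levels; all energies are electronic energies in the gas phase; each reaction energy is taken between the separate, relaxed molecules of the two sides. From B3LYP-D3(BJ)/def2-SVP to ωB97M-V/def2-TZVP this step's reaction energy goes from -84.5 kcal/mol to -88.3 kcal/mol; that is a shift of -3.8 kcal/mol. Among the 231 steps counted for this class, the shift has its median at -3.5 kcal/mol; -4.5 kcal/mol to -2.6 kcal/mol holds eight of ten; this step, one of those counted, lies inside that span. As to a further step of the class, the class's rule gives its reaction energy at ωB97M-V/def2-TZVP as the one at B3LYP-D3(BJ)/def2-SVP less 3.5 kcal/mol, give or take 1.0 kcal/mol (how far the span above reaches from its median); it is the shift's spread that the margin measures: how near either level comes to the true value is another matter. For this step the rule yields -84.5 kcal/mol less 3.5 kcal/mol, that is -88.0 kcal/mol, where ωB97M-V/def2-TZVP gives -88.3 kcal/mol, 0.3 kcal/mol away, inside the margin.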